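Start with the drawing, as you would with any substrate. The cyclobutyl member runs `C=C/[CH:3]=[CH:4]\[CH:9]=[CH:7]/[CH2:1]C1CCC1>>C=C[CH2:3]/[CH:4]=[CH:9]\[CH:7]=[CH:1]\C1CCC1`, and the ethoxycarbonyl member runs `C=C/[CH:3]=[CH:4]\[CH:9]=[CH:7]/[CH2:1]C(=O)OCC>>C=C[CH2:3]/[CH:4]=[CH:9]\[CH:7]=[CH:1]\C(=O)OCC`. Both chains carry a vinyl end on C3, then the double bonds C3-C4 and C7-C9, then the saturated carbon C1. That carbon holds H1 and the group that varies: a cyclobutyl ring in one case, an ethoxycarbonyl group in the other. The group sits directly on a reacting atom, the carbon that gives up H1. Nothing else differs between the two chains.

The drawn change is a hydrogen move from C1 to C3. H1-C1 breaks and H1-C3 forms in the same step. C1-C7 rises to a double bond, C9-C4 rises to a double bond, C7-C9 drops to a single bond and C4-C3 drops to a single bond. The vinyl end stays on C3 as drawn. In the product the varied group stands on a double-bond carbon, C1, where the reactant had it on a saturated carbon.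

The forecaster reasoned that neither group would be conjugated with the double bonds in the reactant. It reasoned that C1 would take on partial double-bond character at the transition state. The forecaster expected the ester group there to extend the delocalization and to stabilize the radical-like or anionic character building on C1. Conjugation with the ester in the product was expected to pull the whole profile downward. The cyclobutyl ring was thought to offer only weak help. The forecaster concluded that the ethoxycarbonyl member should have the lower barrier, and it guessed how wide the gap would be.

Here the level is ωB97M-V/def2-TZVP//B3LYP-D3(BJ)/def2-SVP in the gas phase, energies are told in electronic energy and a barrier is measured from the reactant at its lowest located minimum, save where something else is named. Now the barriers. The blind forecast that the ethoxycarbonyl member would have the lower barrier holds: the barrier in electronic energy above the reactant at its lowest located minimum at ωB97M-V/def2-TZVP//B3LYP-D3(BJ)/def2-SVP in the gas phase for the cyclobutyl member, 41.9 kcal/mol, is higher than that for the ethoxycarbonyl member, 39.2 kcal/mol. On the size of the gap, the blind forecast of 2.5 kcal/mol for the gap by which the ethoxycarbonyl member would lie below the other, both barriers taken in electronic energy above the reactant at its lowest located minimum at ωB97M-V/def2-TZVP//B3LYP-D3(BJ)/def2-SVP in the gas phase, came out 0.2 kcal/mol too small, which counts as a hit. Stated from one member to the other, the barrier in electronic energy above the reactant at its lowest located minimum at ωB97M-V/def2-TZVP//B3LYP-D3(BJ)/def2-SVP in the gas phase of the ethoxycarbonyl member lies 2.7 kcal/mol below that of the cyclobutyl member.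

Now each member's transition state. The varied group stands on C1. The bond to ask about next is H1-C1, and then H1-C3, where the hydrogen arrives. By bond order is meant the Wiberg bond order in the IAO basis, at B3LYP-D3(BJ)/def2-SVP. For these bonds and for how evenly they change, the two members are about the same in the mean share of their change in bond order that the two forming and breaking bonds have made, the share of its change in bond order that H1-C3 has made, the share of its change in bond order that H1-C1 has made and the synchronicity, all at the transition state. Where along the path does the saddle point stand? The transition state is central in both members. And where does the step end? The reaction energy in electronic energy between the reactant and the product, each at its lowest located minimum at ωB97M-V/def2-TZVP//B3LYP-D3(BJ)/def2-SVP in the gas phase for the ethoxycarbonyl member, 0.6 kcal/mol, is lower than that for the cyclobutyl member, 2.6 kcal/mol. The last look goes back to the barriers. The barrier in electronic energy above the reactant at its lowest located minimum at B3LYP-D3(BJ)/def2-SVP in the gas phase for the ethoxycarbonyl member, 36.4 kcal/mol, is lower than that for the cyclobutyl member, 39.7 kcal/mol.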